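In the reaction `C[C:3](=[O:1])[SiH2:8]c1ccccc1Cl>>C[C:3][O:1][SiH2:8]c1ccccc1Cl`, the carbonyl carbon C3 of the reactant carries a methyl group, a double bond to O1 and a single bond to silicon, Si8. Si8 carries two hydrogens and a benzene ring, and that ring has a chlorine on the carbon ortho to the one bound to Si8. The reactant is an acetylsilane: the acetyl group, made up of the methyl group, C3 and O1, stands directly on silicon. O1 bears no group apart from C3 and lies two bonds from Si8, through C3. In the single step drawn, silicon moves from carbon to oxygen: the Si8-O1 bond forms, the Si8-C3 bond breaks, and C3-O1 drops to a single bond. In the product, O1 stands between C3 and Si8, with one single bond to each. C3 now bears two bonds, one to its methyl group and one to O1, and is a carbene carbon. The numbers of 48 reactions of our own computing, each, as drawn, a 1,2-shift of silicon from carbon to oxygen in an acylsilane, stand together on a card (a summary in numbers, counted over reactions of one class) of this reaction's class; these reactions all start from an acylsilane with three hydrogens or three methyl groups on silicon, or an acetylsilane with two hydrogens and a carbon group on silicon. The level is ωB97M-V/def2-TZVP//B3LYP-D3(BJ)/def2-SVP in the gas phase, the energies are electronic, and a barrier counts from the minimum at the reactant end of the path. Half of the card's barriers lie under 29.3 kcal/mol, half over it; the middle eight tenths reach from 27.7 kcal/mol to 30.5 kcal/mol. Tried on its own members, each left out in turn, the median of the others misses the calculated barrier by 0.9 kcal/mol on the mean; 85% of these estimates lie within two kcal/mol. Left out in its turn, this reaction is given 29.3 kcal/mol. Computed, this reaction's barrier comes to 29.5 kcal/mol. The range of eight in ten of the card's barriers has this one inside it. 0.2 kcal/mol too low: so the estimate came out, a miss smaller than the card's mean error of 0.9 kcal/mol. At the saddle point, for Si8-O1 eight of ten of the card's reactions have 1.81 Å to 1.89 Å, the card estimates 1.84 Å, and the calculation gives 1.82 Å; for Si8-C3 eight of ten of the card's reactions have 2.04 Å to 2.09 Å, the card estimates 2.06 Å, and the calculation gives 2.07 Å.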